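`c1([C@H]2N(c3ncn[c:9]([N:2]4[CH2:8][CH2:7][CH:5]([CH2:6]n5cccn5)[CH2:4][CH2:1]4)[cH:3]3)CCC2)nc2c(cc(Cl)c(Cl)c2)[nH]1`

A: This molecule is a chain of rings. A dichlorobenzimidazole is bonded through the carbon between its nitrogens to a pyrrolidine carbon, and the pyrrolidine nitrogen is bonded to a pyrimidine. C9 of that pyrimidine is bonded to N2 of a piperidine, and C5 of the piperidine carries C6, which is bonded to a pyrazole nitrogen.

`c1([C@H]2N(c3ncn[c:9]([N:2]4[CH2:8][CH2:7][CH:5]([CH2:6]n5cccn5)[CH2:4][CH2:1]4)[cH:3]3)CCC2)nc2c(cc(Cl)c(Cl)c2)[nH]1`

B: Which part moves?

A: The ring C1-C4-C5-C7-C8-N2. The motion is a piperidine ring passing out of its chair. In the chair, C6 on C5 is equatorial. The coordinates and energies were taken from OrbMol v2, a neural network potential. The ring sets out as a chair and ends as a twist-boat.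

B: The forecaster, working from the drawing alone, began with the single-bonded ring carbons and treated the climb as that of a plain carbocycle crossing a half-chair-like region, with eclipsing along C4-C5, C5-C7 and the bonds next to them. N2 looked like a slight discount, as its lone pair was delocalised through C9 into the electron-poor diazine, which left the atom almost flat and the chair already a little distorted. Conjugation seemed likely to survive, since the twist could keep N2 flattened. The side arm on C5 was taken to stay pseudo-equatorial and add little strain, with the pyrazole free to rotate away. The dichlorobenzimidazole and pyrrolidine were counted as spectators, with only a minor dispersion effect.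

A: What did the calculation give?

B: Values are gas-phase electronic energy, measured from the starting minimum. The computation returns a barrier of 5.6 kcal/mol. A single starting conformer lies behind the barrier. The guess for the barrier, 10.0 kcal/mol, came out 4.4 kcal/mol too high. The second minimum sits 3.9 kcal/mol above the first. The forecast of 5.0 kcal/mol for end minus start turned out 1.1 kcal/mol too high. The potential imitates ωB97M-V with def2-TZVPD. The profile also holds 1.7 kcal/mol for the reverse step.

A: How does the geometry travel along the path?

B: The ring's puckering amplitude moves from 0.55 Å through 0.63 Å in the transition state to 0.77 Å. In the chair the angle sum at N2 is about 355°, at the saddle point 359°, in the twist-boat about 360°. At the transition state the departure from flat about C9-N2 comes to about 10°.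

A: Where does the path end?

B: This is the first leg of a ring inversion; the way on to the other chair was not computed.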